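`C[N-:1][N+:5]#[C:8]C(F)(F)F.C[C:4](C)=[CH2:9]>>C[N:1]1[N:5]=[C:8](C(F)(F)F)[CH2:9][C:4]1(C)C`

`C[N-:1][N+:5]#[C:8]C(F)(F)F.CS(=O)(=O)[C:4](C)=[CH2:9]>>CS(=O)(=O)[C@@:4]1(C)[N:1](C)[N:5]=[C:8](C(F)(F)F)[CH2:9]1`

One class holds both reactions shown: taken from left to right as drawn, either one is a 1,3-dipolar cycloaddition of a nitrile imine to an alkene.

One thing differs between the two drawings: C4 carries two methyl groups in the methyl member, and in the methylsulfonyl member one of them is swapped for a methylsulfonyl group, bonded through sulfur. Left-hand side, each reaction: two separate molecules. One is the nitrile imine, a chain of N1, N5 and C8, with a methyl group and a formal negative charge on N1, a formal positive charge on N5, a triple bond C8-N5 and a trifluoromethyl group on C8. The other is the alkene, with its double bond between C4 and the methylene end C9. Right-hand side: one molecule, with a five-membered ring running N1, N5, C8, C9, C4 and back to N1. New there, for both members: C8-C9 and N1-C4, two bonds that form. No drawn bond is gone entirely. C8-N5 drops to a double bond, C9-C4 drops to a single bond, and the two formal charges are gone. The changed group stands directly on one of the atoms whose bonds change, on either side: on the left C4 is an alkene carbon, on the right a ring carbon bonded to N1 and C9.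

A reaction energy is, for both members, the difference between the separate, relaxed molecules of the two sides, left-hand side subtracted from right-hand side; lower means further towards the negative; at 1.0 kcal/mol or less apart, two reaction energies are too close to call; the four reaction energies are computed at B3LYP-D3(BJ)/def2-SVP for the gas phase; the structures of reactants and products were optimised once, at B3LYP-D3(BJ)/def2-SVP, and their harmonic frequencies come from that level too; a molecule's zero-point-corrected energy takes in, beside the electronic energy, the energy that its harmonic vibrations keep at absolute zero. In electronic energy the methyl member shows a reaction energy of -70.1 kcal/mol, the methylsulfonyl member one of -76.7 kcal/mol: the methylsulfonyl member is lower in reaction energy by 6.6 kcal/mol. The methyl member's reaction energy in the zero-point-corrected energy amounts to -65.3 kcal/mol, the methylsulfonyl member's to -72.2 kcal/mol, so that the methylsulfonyl member lies 6.9 kcal/mol lower. The difference, the methylsulfonyl member's reaction energy less the methyl member's, is itself a reaction energy: that of a formal exchange, the methylsulfonyl member's reaction run forwards and the methyl member's run backwards. Between electronic energy and the zero-point-corrected energy the shifts in reaction energy are +4.8 kcal/mol for the methyl member, +4.5 kcal/mol for the methylsulfonyl member; with its sign, the difference is -6.6 kcal/mol before and -6.9 kcal/mol after the change, 0.3 kcal/mol apart. For 149 pairs from 178 reactions of the class, a pair's difference changes by a median of 0.3 kcal/mol, against 5.7 kcal/mol for a reaction energy alone, both as sizes; in eight pairs out of ten the change is 0.5 kcal/mol or less; a lower member can be named in electronic energy in 101 pairs: in the zero-point-corrected energy the same member is lower in 97, the other in none, and the call is too close in 4; this pair is part of that count. If a further pair from the class is to be judged, take the difference in the zero-point-corrected energy to be its value in electronic energy: within 0.5 kcal/mol of that value eight times out of ten; the ranking is kept in 97 of 101 ranked pairs; the 0.3 kcal/mol of a difference compares with 5.7 kcal/mol for a reaction energy on its own: at least double; what is measured is the change of the kind of energy, not the error of the harmonic treatment. The rule, applied to this pair, misses by 0.3 kcal/mol, within the 0.5 kcal/mol allowed; in electronic energy as in the zero-point-corrected energy, the lower reaction energy belongs to the methylsulfonyl member.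

How often such an estimate holds was counted on some computed cases of the class; for further cases it may hold less often.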